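Question: for the rearrangement `N[C:7](=[O:6])[C@@H:1]1[O:2][CH2:4]1>>N/[C:7]([OH:6])=[CH:1]/[O+:2]=[CH-:4]`, state which bonds change, in what sequence they do so, where the transition state lies on the path and how high the barrier is.

Start with the drawn structures. The reactant `N[C:7](=[O:6])[C@H:1]1[CH2:4][O:2]1` is a three-membered ring made of C1, O2 and C4. C1 carries the primary amide group through C7, and C7 bears the carbonyl oxygen O6 and the amino nitrogen. C4 is the methylene corner of the ring, and H4 is one of its two hydrogens. The product `[CH-:4]=[O+:2]/[CH:1]=[C:7](/N)[OH:6]` is an open chain. In it the former H4 sits on O6, C7 and C1 are joined by a double bond, O2 carries a formal positive charge and C4 a formal negative charge.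

Comparing the two drawings gives the list of changes. O6-H4 forms. C4-H4 breaks. C1-C4 breaks, and with it the small ring opens while O2 stays attached to both carbons. C7-O6 drops to a single bond, C7-C1 rises to a double bond, and C4-O2 rises to a double bond. The atoms H4, C4, C1, C7 and O6 close a five-membered cycle at the transition state, and the change at C4-O2 lies outside that cycle.

The structures leave three things open. Does the hydrogen move while the ring opens, or does one of these events come in advance of the other? Where on the path is the energy maximum? How high is it?

Two conventions are needed for the walk along the path: the bond orders are of Wiberg's kind, in the IAO basis, and what follows is electronic energy at B3LYP-D3(BJ)/def2-SVP in the gas phase wherever nothing else is named, with each barrier counted from the minimum at the reactant end of the path.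

The place to look near the reactant end is H4, held between its carbon and the carbonyl oxygen, with the ring bond beside it. 24% into the stretch of the path in which the bonds change, the electronic energy at B3LYP-D3(BJ)/def2-SVP in the gas phase stands at 57.6 kcal/mol above the minimum at the reactant end of the path; O6-H4 is 1.28 Å long (bond order 0.33), C4-H4 is 1.43 Å long (0.59), C1-C4 is 1.69 Å long (0.82).

What is the sequence of hydrogen arrival and ring opening? The computed path settles it: along the path O6-H4 changes before C1-C4.

Next, attention goes to the ring bond and to what is left of the contact between H4 and its old carbon, at the top of the energy profile. 82% into the stretch of the path in which the bonds change, the electronic energy at B3LYP-D3(BJ)/def2-SVP in the gas phase stands at 85.0 kcal/mol above the minimum at the reactant end of the path; O6-H4 is 0.99 Å long (bond order 0.74), C4-H4 is 1.96 Å long (0.12), C1-C4 is 2.10 Å long (0.25). This point is the saddle point of the step, for the transition state comes at 82% of the stretch of the path in which the bonds change.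

That leaves the height. The geometry's own method yields an 85.0 kcal/mol barrier in electronic energy above the minimum at the reactant end of the path at B3LYP-D3(BJ)/def2-SVP in the gas phase. A single-point energy on the same geometries returns an 85.6 kcal/mol barrier in electronic energy above the minimum at the reactant end of the path at ωB97M-V/def2-TZVP//B3LYP-D3(BJ)/def2-SVP in the gas phase.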